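I start from the groups in `C/[N:6]=[N+:2](\C)[N-:4]C1CC1.Cl[C:5]#[CH:8]>>C[N:6]1[N:2](C)[N:4](C2CC2)[C:5](Cl)=[CH:8]1`. N2 carries a methyl group and the formal positive charge. N6, next to it, carries the other methyl group. N4 carries the formal negative charge and the cyclopropyl ring. On the other partner, C5 carries the chlorine and C8 carries a hydrogen. N6 has to bond to C8 and N4 has to bond to C5, so a ring of five atoms closes. C8-C5 drops to a double bond and N6-N2 drops to a single bond.

The step drawn here, read from left to right, is a 1,3-dipolar cycloaddition of an azimine to an alkyne.

Next comes what a forecaster expected from these structures. The forecaster reasoned that lone-pair repulsion along the three nitrogens would make this dipole unstable. The forecaster reasoned that this instability should ease the barrier and deepen the reaction energy. The forecaster thought that the chlorine would lower the empty orbital of the alkyne. The forecaster expected a terminal alkyne to distort cheaply and expected the climb to be easy. The forecaster reasoned that two strong carbon-nitrogen sigma bonds would replace one alkyne pi bond and a weak nitrogen-nitrogen pi bond. The forecaster expected relief of the charge separation as well. The forecaster thought that adjacent nitrogen-nitrogen single bonds should limit the gain, but it still expected a strongly downhill step.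

Now I need a height, so I fix the convention: barriers are counted from the separated molecules; unless something else is named they are given in electronic energy, in the gas phase, at ωB97M-V/def2-TZVP//B3LYP-D3(BJ)/def2-SVP. The calculation gives a 15.1 kcal/mol barrier in electronic energy above the separated molecules at ωB97M-V/def2-TZVP//B3LYP-D3(BJ)/def2-SVP in the gas phase. The blind forecast of 13.0 kcal/mol for the barrier in electronic energy above the separated molecules at ωB97M-V/def2-TZVP//B3LYP-D3(BJ)/def2-SVP in the gas phase came out 2.1 kcal/mol too low.

I move on through the kinds of energy. Zero-point energy is next, and I write down a 16.1 kcal/mol barrier in electronic energy with zero-point energy above the separated molecules at ωB97M-V/def2-TZVP//B3LYP-D3(BJ)/def2-SVP in the gas phase. The enthalpy of activation is the heat content of the saddle point minus that of the starting molecules, with vibrations and thermal motion included. For this step I take a 15.4 kcal/mol barrier in enthalpy above the separated molecules at ωB97M-V/def2-TZVP//B3LYP-D3(BJ)/def2-SVP in the gas phase. Free energy is the next kind, and I note a 27.7 kcal/mol barrier in free energy (harmonic, 1 atm) above the separated molecules at ωB97M-V/def2-TZVP//B3LYP-D3(BJ)/def2-SVP in the gas phase. The low modes get their own treatment, and I note a 27.7 kcal/mol barrier in free energy (low modes after Grimme, 1 atm) above the separated molecules at ωB97M-V/def2-TZVP//B3LYP-D3(BJ)/def2-SVP in the gas phase. The standard state is my last switch, and there I settle on a 25.8 kcal/mol barrier in free energy (low modes after Grimme, 1 M) above the separated molecules at ωB97M-V/def2-TZVP//B3LYP-D3(BJ)/def2-SVP in the gas phase.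

Now I move the zero. The two partners form a complex, and I count from that minimum. I get a 19.0 kcal/mol barrier in electronic energy above the complex of the two partners at ωB97M-V/def2-TZVP//B3LYP-D3(BJ)/def2-SVP in the gas phase. Beside it I put a 21.1 kcal/mol barrier in free energy (low modes after Grimme, 1 M) above the complex of the two partners at ωB97M-V/def2-TZVP//B3LYP-D3(BJ)/def2-SVP in the gas phase.

Now the end of the path: the blind forecast of -45.0 kcal/mol for the reaction energy in electronic energy between the separate, relaxed molecules of the two sides at ωB97M-V/def2-TZVP//B3LYP-D3(BJ)/def2-SVP in the gas phase came out 16.5 kcal/mol too high. The reaction has a reaction energy in electronic energy between the separate, relaxed molecules of the two sides at ωB97M-V/def2-TZVP//B3LYP-D3(BJ)/def2-SVP in the gas phase that comes to -61.5 kcal/mol. The path has a reaction energy in electronic energy between the minima at the two ends of the path at B3LYP-D3(BJ)/def2-SVP in the gas phase that comes to -48.9 kcal/mol. The same path has a reaction energy in electronic energy between the minima at the two ends of the path at ωB97M-V/def2-TZVP//B3LYP-D3(BJ)/def2-SVP in the gas phase that comes to -50.9 kcal/mol.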